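`C[n:2]1[n:7][c:3](-c2ccc([N+](=O)[O-])cc2)[o:8][c:4]1=O`

C3-O8, N2-C4, C3-N7 and C4-O8 are the bonds to track in `C[n:2]1[n:7][c:3](-c2ccc([N+](=O)[O-])cc2)[o:8][c:4]1=O>>C[N-:2][N+:7]#[C:3]c1ccc([N+](=O)[O-])cc1.O=[C:4]=[O:8]`. As drawn, from left to right, this step is a loss of carbon dioxide from a 1,3,4-oxadiazol-2(3H)-one to a nitrile imine.

Start with the reactant's five-membered ring. Reading round it gives N2, N7, C3, O8, C4, and back to N2, with three heteroatoms among the five ring atoms and no hydrogen on any ring atom. N2 carries the methyl group. N7 carries nothing beyond its two ring neighbours. C3 carries the aryl ring, with the nitro group para to the point of attachment, and in a Kekulé drawing C3 has a double bond to N7. O8 is the ring oxygen, bridging C3 and C4. C4 is the carbonyl carbon, with its exocyclic oxygen and with N2 and O8 as ring neighbours.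

Two bonds break: C3-O8 and N2-C4. Both are ring bonds, and cutting them takes O8, C4 and the carbonyl oxygen out of the ring as one unit. That unit is the carbon dioxide, in which C4-O8 rises to a double bond and C4 now has a double bond to each oxygen. The other product is an open chain, with the methyl group on N2 at one end and the aryl ring on C3 at the other. C3-N7 is now drawn as a triple bond, N7 bears a formal positive charge and N2 a formal negative charge. The aryl ring is the only ring left. No bond of the methyl group, the aryl ring or the nitro group changes between the two sides as drawn.

Both barriers are electronic energies in the gas phase, counted from the reactant at its lowest located minimum, on geometries from B3LYP-D3(BJ)/def2-SVP. This step's barrier reads 55.7 kcal/mol at B3LYP/def2-SVP and 55.8 kcal/mol at B3LYP-D3(BJ)/def2-SVP, a move by +0.1 kcal/mol. That move has a median of +0.1 kcal/mol in its class (54 steps computed alike) and runs from -0.1 kcal/mol to +0.2 kcal/mol in eight of ten: this step lies inside that span. Between B3LYP/def2-SVP and B3LYP-D3(BJ)/def2-SVP the class's median move is small, +0.1 kcal/mol: on a next step of this class computed alike it is the allowance that counts: 0.2 kcal/mol around the barrier at B3LYP/def2-SVP with the median added, as in eight of ten or more of these steps. For this step too the sum came within the allowance: 55.8 kcal/mol, 0.0 kcal/mol from its barrier at B3LYP-D3(BJ)/def2-SVP; taken as it is, the barrier at B3LYP/def2-SVP misses that at B3LYP-D3(BJ)/def2-SVP by 0.1 kcal/mol; this step is itself among the 54 steps counted.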